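`COC(=O)[c:4]1nc[cH:1][n:2][n:9]1.CC[C:5]#[CH:6]`

Two bonds to make, C4-C5 and C1-C6, and two to break, C4-N9 and N2-C1: you can trace all four in the drawing, `COC(=O)[c:4]1nc[cH:1][n:2][n:9]1.CC[C:5]#[CH:6]>>CC[c:5]1[c:4](C(=O)OC)nc[cH:1][cH:6]1.[N:2]#[N:9]`. As drawn, from left to right, this step is a Diels-Alder reaction of a triazine or pyridazine with an alkyne in which dinitrogen leaves in the same kinetic step. From the saddle point the path followed at this level leads down to the aromatic ring and dinitrogen and passes the bicyclic adduct's geometry without stopping at a minimum.

What are you looking at on the left? One molecule, `COC(=O)[c:4]1nc[cH:1][n:2][n:9]1`, is a six-membered ring of three carbons and three nitrogens, with a methyl ester group on one ring carbon. That carbon is C4, bonded to N9 on one side and to the unlabelled ring nitrogen on the other. N9 is bonded to N2, and N2 to C1, which carries one hydrogen. Its partner, `[CH:6]#[C:5]CC`, is a terminal alkyne: C6 carries one hydrogen, C5 carries an ethyl group, and a triple bond joins the two.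

And on the right? You find `CC[c:5]1[cH:6][cH:1]cn[c:4]1C(=O)OC`, a six-membered ring of five carbons and one nitrogen. In it, C4-C5 is a new bond, joining the carbon with the ester group to the carbon with the ethyl group. C1-C6 is the other new bond, joining two carbons that each carry one hydrogen. Beside it stands `[N:2]#[N:9]`, which is dinitrogen: N9 and N2, joined by a triple bond.

Both levels are run on one set of geometries, from B3LYP-D3(BJ)/def2-SVP; electronic energies in the gas phase are used throughout; a reaction energy is the difference between the separate, relaxed molecules of the two sides. This step's reaction energy reads -102.6 kcal/mol at M06-2X/def2-TZVP and -103.7 kcal/mol at ωB97M-V/def2-TZVP, a shift of -1.1 kcal/mol. Among the 156 steps counted for this class, the shift has its median at -1.3 kcal/mol; -2.0 kcal/mol to -0.8 kcal/mol holds eight of ten; among those counted, this step lies inside that span. Given a further step of the class, the class's rule gives its reaction energy at ωB97M-V/def2-TZVP as the one at M06-2X/def2-TZVP less 1.3 kcal/mol, with a margin of 0.7 kcal/mol, that span's farthest reach from its median; that margin is on the change of level alone. Applied to this step, the rule turns -102.6 kcal/mol into -103.9 kcal/mol (less 1.3 kcal/mol), against -103.7 kcal/mol at ωB97M-V/def2-TZVP, a gap of 0.2 kcal/mol, inside the margin.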